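In `[N-:4]=[N+:5]=[O:3].CC(C)O[C:9]1=[CH:7]CCCC1>>CC(C)O[C@:9]12CCCC[C@H:7]1[O:3][N:5]=[N:4]2` two bonds have to be made, O3-C7 and N4-C9. C7-C9 drops to a single bond, and O3-N5 drops to a single bond. C9 carries the isopropoxy group and C7 carries one hydrogen. Read from the drawing, O3, N5, N4, C9 and C7 close a five-membered ring on the six-membered carbocycle. The step drawn here, read from left to right, is a 1,3-dipolar cycloaddition of nitrous oxide to an alkene.

How high is the barrier of this step? Which number answers that question once the kind of energy, the level of theory and the surrounding medium are allowed to change? As the starting convention, energies are given in electronic energy at ωB97M-V/def2-TZVP//B3LYP-D3(BJ)/def2-SVP in the gas phase and a barrier is counted from the separated molecules, unless something else is named. For this saddle point the calculation finds a barrier of 33.7 kcal/mol in electronic energy above the separated molecules at ωB97M-V/def2-TZVP//B3LYP-D3(BJ)/def2-SVP in the gas phase.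

Take the kinds of energy in turn. The next kind brings a barrier of 34.3 kcal/mol in electronic energy with zero-point energy above the separated molecules at ωB97M-V/def2-TZVP//B3LYP-D3(BJ)/def2-SVP in the gas phase. Then comes a barrier of 33.6 kcal/mol in enthalpy above the separated molecules at ωB97M-V/def2-TZVP//B3LYP-D3(BJ)/def2-SVP in the gas phase.

The free energy of activation is the difference in free energy between the saddle point and the starting molecules, the quantity that enters the rate constant in transition-state theory. The step has a barrier of 45.5 kcal/mol in free energy (harmonic, 1 atm) above the separated molecules at ωB97M-V/def2-TZVP//B3LYP-D3(BJ)/def2-SVP in the gas phase. The treatment of the low modes enters with a barrier of 45.9 kcal/mol in free energy (low modes after Grimme, 1 atm) above the separated molecules at ωB97M-V/def2-TZVP//B3LYP-D3(BJ)/def2-SVP in the gas phase. The choice of standard state then brings a barrier of 43.6 kcal/mol in free energy (harmonic, 1 M) above the separated molecules at ωB97M-V/def2-TZVP//B3LYP-D3(BJ)/def2-SVP in the gas phase and a barrier of 44.0 kcal/mol in free energy (low modes after Grimme, 1 M) above the separated molecules at ωB97M-V/def2-TZVP//B3LYP-D3(BJ)/def2-SVP in the gas phase.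

What happens when the structures stay fixed and the level of theory is the variable? One set of structures, the saddle point and the minima on both sides as optimised at B3LYP-D3(BJ)/def2-SVP, gives a barrier in electronic energy above the separated molecules in the gas phase of 27.8 kcal/mol at B3LYP-D3(BJ)/def2-SVP, 31.3 kcal/mol at B3LYP-D3(BJ)/def2-TZVP, 32.6 kcal/mol at M06-2X/6-311+G(d,p) and 33.7 kcal/mol at ωB97M-V/def2-TZVP. Within one functional, in electronic energy in the gas phase, the change from B3LYP-D3(BJ)/def2-SVP to B3LYP-D3(BJ)/def2-TZVP//B3LYP-D3(BJ)/def2-SVP raises the barrier, counted from the separated molecules, by 3.5 kcal/mol. Across functionals, in electronic energy in the gas phase, the change from B3LYP-D3(BJ)/def2-SVP to M06-2X/6-311+G(d,p)//B3LYP-D3(BJ)/def2-SVP raises the barrier, counted from the separated molecules, by 4.8 kcal/mol.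

What remains is the medium. For acetonitrile, the barrier, counted from the separated molecules, moves by 0.5 kcal/mol on the way from the gas phase into a conductor-like polarizable continuum model of acetonitrile, at B3LYP-D3(BJ)/def2-SVP, in electronic energy: the two values count as about the same, and the barrier, counted from the separated molecules, falls by 1.9 kcal/mol on the way from the gas phase into the SMD (solvation model based on density) continuum model of acetonitrile, at B3LYP-D3(BJ)/def2-SVP, in electronic energy. For toluene, the barrier, counted from the separated molecules, moves by 0.2 kcal/mol on the way from the gas phase into a conductor-like polarizable continuum model of toluene, at B3LYP-D3(BJ)/def2-SVP, in electronic energy: the two values count as about the same, and the barrier, counted from the separated molecules, moves by 0.8 kcal/mol on the way from the gas phase into the SMD (solvation model based on density) continuum model of toluene, at B3LYP-D3(BJ)/def2-SVP, in electronic energy: the two values count as about the same.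

The step ends with a reaction energy of -7.1 kcal/mol in electronic energy between the minima at the two ends of the path at ωB97M-V/def2-TZVP//B3LYP-D3(BJ)/def2-SVP in the gas phase. The path also shows a reaction energy of -0.3 kcal/mol in electronic energy between the minima at the two ends of the path at B3LYP-D3(BJ)/def2-SVP in the gas phase.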